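The reaction `[CH:8]#[N+:2][S-:7].CN(c1ccccc1)[C:3]#[N:5]>>CN(c1ccccc1)[c:3]1[s:7][n:2][cH:8][n:5]1` places a hydrogen on C8 of the three-atom chain C8, N2, S7, and an amino nitrogen bearing a methyl group and a phenyl ring on C3 of the cyano group. The step drawn here, read from left to right, is a 1,3-dipolar cycloaddition of a nitrile sulfide to a nitrile.

The nitrile sulfide is a chain of three heavy atoms. C8 carries the hydrogen and is triple-bonded to N2; N2 bears a formal positive charge, and S7, at the other end of the chain, bears a formal negative charge and has N2 as its one neighbour. In the nitrile, C3 is triple-bonded to N5 and singly bonded to the amino nitrogen, and N5 is the terminal atom of the cyano group. The amino nitrogen has three neighbours: C3, the methyl carbon and a carbon of the phenyl ring. The methyl group and the phenyl ring therefore stand two bonds from C3, and as drawn they take no part in the bond changes.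

Two bonds form, and none is marked as breaking. C8-N5 forms between the hydrogen-bearing carbon of the nitrile sulfide and the nitrogen of the cyano group. S7-C3 forms between the sulfur and the carbon that bears the amino nitrogen. C8-N2 and N5-C3, each drawn as a triple bond on the left, become bonds of the new ring on the right.

The product holds one new five-membered ring of one sulfur, two nitrogens and two carbons, and it is drawn with neither formal charge. The ring runs C3, S7, N2, C8, N5; C8 still bears its hydrogen, and C3 still bears the amino nitrogen.

Gas phase, electronic energies, barriers from the separated molecules; the geometries come from B3LYP-D3(BJ)/def2-SVP. 5.3 kcal/mol at B3LYP-D3(BJ)/def2-SVP, 9.5 kcal/mol at ωB97M-V/def2-TZVP: this step's barrier moves by +4.2 kcal/mol between the two. Of its class 30 steps are computed alike: for them that move has a median of +3.6 kcal/mol, and eight of ten lie between +2.7 kcal/mol and +4.2 kcal/mol: this step lies at the upper edge of that span. The barrier at B3LYP-D3(BJ)/def2-SVP with the class's median added came within 0.9 kcal/mol of the barrier at ωB97M-V/def2-TZVP in eight of ten or more of these steps: allow for as much on a next step of the class. For this step the sum is 8.9 kcal/mol and the barrier at ωB97M-V/def2-TZVP 9.5 kcal/mol: 0.6 kcal/mol apart, within the allowance; taken as it is, the barrier at B3LYP-D3(BJ)/def2-SVP misses that at ωB97M-V/def2-TZVP by 4.2 kcal/mol; this step is one of the 30 steps counted.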